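Two reactions are set side by side: the first is `C[C:7](N[N:1](C)[N:10]=O)=[O:8]>>C[C:7]1([O:8][N:10]=O)N[N:1]1C`, the second `C[CH:11](C)[C:13](O)(C[C:9](N)=[O:5])[OH:6]>>C[CH:11](C)[C:9](N)(C[C:13](O)=[O:6])[OH:5]`.

The reactant of the first reaction begins with an acetyl group. Its carbonyl carbon, C7, carries a methyl group, the double-bonded oxygen O8 and an unlabelled nitrogen bearing one hydrogen. That nitrogen is joined to N1, which bears a methyl group, and N1 is joined to N10, the nitrogen of a nitroso group. Three nitrogen atoms thus stand in a row, with the carbonyl group at one end of the row and the nitroso oxygen at the other. Four atoms do the reacting: C7, O8, N1 and N10. Two bonds form and one breaks. N1-C7 forms and closes a ring on the carbonyl carbon. N10-O8 forms and gives the carbonyl oxygen a new partner. N1-N10 breaks, which takes the nitroso group off N1. C7-O8 drops to a single bond. At the saddle point the reacting atoms form a ring of four atoms, running from N1 to N10, on to O8, on to C7 and back to N1. The product holds a ring of three atoms: C7, the unlabelled nitrogen with its hydrogen, and N1. On C7 stand the original methyl group and a nitrite group, in which O8 leads to N10 and N10 carries the terminal oxygen. N1 keeps its methyl group. The ring and the link between O8 and N10 are new; the carbonyl group and the nitroso group on nitrogen are gone. The hydrogens of this reaction sit on the two methyl groups and on the unlabelled nitrogen, and each of them stays on its atom from start to end.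

The level is ωB97M-V/def2-TZVP on geometries from B3LYP-D3(BJ)/def2-SVP in the gas phase throughout; each barrier is counted from the minimum at the reactant end of the path. A frequency calculation at B3LYP-D3(BJ)/def2-SVP gives the zero-point and thermal terms; the temperature is 298.15 K. From electronic energy to free energy, the first reaction's barrier in kcal/mol reads 66.2 (electronic energy), 64.3 (zero-point energy added), 63.9 (enthalpy), 65.6 (free energy, harmonic, 1 atm), 65.0 (free energy, low modes after Grimme, 1 M).

The reactant of the second reaction is an open chain. Its central carbon, C13, bears two hydroxyl groups, one of them O6-H6, and an isopropyl group attached through C11. A methylene group links C13 to C9, the carbonyl carbon of a primary amide, which carries the oxygen O5 and an amino group. Two bonds form and two break. C11-C9 forms, and C13-C11 breaks: the isopropyl group moves across the methylene link from C13 to C9. O5-H6 forms, and O6-H6 breaks: the hydrogen H6 moves from O6 to O5. C13-O6 rises to a double bond, and C9-O5 drops to a single bond. At the saddle point the reacting atoms form a ring of six atoms: C11, C9, O5, H6, O6 and C13. In the product C13 is the carbon of a carboxylic acid, with O6 as its carbonyl oxygen and the unlabelled hydroxyl group still in place. C9 now holds the isopropyl group, the amino group, the new hydroxyl group and the methylene link. The acid is new, and the amide is gone. The hydrogens sit on the isopropyl group, the methylene group, the amino group and the two hydroxyl groups.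

Both reactants carry a carbonyl carbon with a nitrogen attached, and in both drawings that carbon takes up a new bond to an atom further along the chain. The carbonyl oxygen of each reactant also gains a new partner. The drawings part in much else. The first reaction ends with a ring of three atoms, the second with an open chain. The first reactant bears a nitroso group and a row of nitrogens, the second an isopropyl group and two hydroxyl groups on one carbon.

The second reaction's barrier in kcal/mol: electronic energy 70.8; with zero-point energy 68.0; enthalpy 67.5; free energy (harmonic, 1 atm) 68.8; free energy (low modes after Grimme, 1 M) 68.5. Moving the standard state from 1 atm to 1 M leaves both free-energy barriers as they are: in each reaction one species goes in and one saddle point comes out. The low modes' treatment after Grimme moves the first reaction's barrier by -0.6 and the second's by -0.3 kcal/mol in the last step, apart from the standard state.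

Across the two drawings, one or more of the bonds that form or break in the second reaction end at a hydrogen atom, in the first reaction none does; both start from one molecule and end as one; the two are paired because their electronic barriers lie within 5.0 kcal/mol, their heavy atoms within three, they share no molecule and are not of one class. The second reaction's barrier is the higher in both: by 4.6 kcal/mol in electronic energy and by 3.5 kcal/mol in free energy (low modes after Grimme, 1 M), a gap narrower by 1.1 kcal/mol. Zero-point energy gives +0.9, the step to enthalpy +0.1, the step to free energy +0.4 and the last step -0.3 kcal/mol to the first reaction's barrier less the second's; a plus raises the first reaction's barrier against the second's. No other step moves the gap as far as zero-point energy does; among pairs of this kind (a hydrogen at the changing bonds in one reaction alone; both from one molecule to one) chosen as this one is, computed alike, in which one step leads at all, it is that step in 74 of every 100. With zero-point energy the second reaction's barrier changes by -2.8 and the first reaction's by -1.9 kcal/mol: the lower step is the second reaction's. O6-H6 breaks in the second reaction, and in the drawing it sits on C13, in one of the two hydroxyl groups of that carbon. Counted off the drawings, the first reaction has seven bonds to hydrogen at its start and the second thirteen. Above 2,500 cm-1 the first reaction has seven modes in the reactant and seven at the saddle point, the second thirteen and twelve; in both the first count equals the number of bonds to hydrogen atoms; the second reaction has one such mode fewer at its saddle point and one bond to hydrogen that breaks, O6-H6; the first reaction has none fewer and none that breaks. The first reaction's zero-point step has -0.4 from the modes above 2,500 cm-1 and -1.5 kcal/mol from all other modes together, the second's -5.8 and +3.0 kcal/mol: the part of the modes above 2,500 cm-1 is the lower in the second reaction. In this pair, as in 79 of 100 of its kind, the lower zero-point step is that of the reaction with a hydrogen among the atoms whose bonds form or break; here every pair of the kind is counted, whichever step leads, and only the two zero-point steps are compared. The modes above 2,500 cm-1 are the stretches of the bonds to hydrogen; in the second reaction the hydrogen whose bond breaks has no such stretch at the saddle point, and that stretch's zero-point energy comes off the barrier; the modes above 2,500 cm-1 put 5.4 kcal/mol between the two zero-point steps, and all other modes together close 4.5 kcal/mol of that gap again.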